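`C=CC[N:8]=[N+:6]=[N-:1].C[C:9]#[CH:5]>>C=CC[n:8]1[n:6][n:1][cH:5][c:9]1C`

`COc1ccc([N:8]=[N+:6]=[N-:1])cc1.C[C:9]#[CH:5]>>COc1ccc(-[n:8]2[n:6][n:1][cH:5][c:9]2C)cc1`

The pair shown is made of two reactions of a single class: from left to right as drawn, a 1,3-dipolar cycloaddition of an azide to an alkyne each time.

The single change between the two structures is the group on N8: an allyl group in the allyl member, a 4-methoxyphenyl group in the 4-methoxyphenyl member. On the left-hand side of each reaction stand two separate molecules: the azide, a chain N8, N6, N1 with formal charges on N6 and N1, and propyne, whose C9 carries the methyl group and whose C5 is the terminal carbon with its hydrogen. On the right-hand side stands one molecule, a triazole, with a five-membered ring of N8, N6, N1, C5 and C9. For both members, the right-hand side has two bonds that the left-hand side lacks: N8-C9 and N1-C5. As drawn, no pair of bonded atoms is parted. The triple bond C9-C5 is gone as a triple bond: a ring bond joins those two carbons on the right-hand side. The formal charges of the nitrogen chain are gone too. The changed group stands directly on N8, an atom whose bonds change: on the left-hand side on the end nitrogen of the azide, on the right-hand side on the ring nitrogen next to C9. The allyl member joins it to N8 through a methylene carbon, the 4-methoxyphenyl member through a benzene ring carbon, with the methoxy group further off, para to N8.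

Lower means further towards the negative; at 1.0 kcal/mol or less apart, two reaction energies are too close to call; at neither level is a structure relaxed again: reactants and products stand as optimised at B3LYP-D3(BJ)/def2-SVP; what is compared throughout is the electronic reaction energy in the gas phase; right-hand side less left-hand side, taken between the separate, relaxed molecules of the two sides: that is either member's reaction energy.

The allyl member has a reaction energy of -75.1 kcal/mol at B3LYP-D3(BJ)/def2-SVP, the 4-methoxyphenyl member one of -70.2 kcal/mol; the allyl member's reaction energy is the lower of the two, by 4.9 kcal/mol.

At B3LYP-D3(BJ)/def2-TZVP the reaction energy of the allyl member is -66.9 kcal/mol and that of the 4-methoxyphenyl member -63.2 kcal/mol; the allyl member's reaction energy is the lower of the two, by 3.7 kcal/mol.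

The difference, the 4-methoxyphenyl member's reaction energy less the allyl member's, is itself a reaction energy: that of a formal exchange, the 4-methoxyphenyl member's reaction run forwards and the allyl member's run backwards.

The shifts from B3LYP-D3(BJ)/def2-SVP to B3LYP-D3(BJ)/def2-TZVP are +8.2 kcal/mol (the allyl member) and +7.0 kcal/mol (the 4-methoxyphenyl member); the difference between the two changes by 1.2 kcal/mol, from +4.9 kcal/mol to +3.7 kcal/mol.

For this class the count runs over 420 pairs, which draw on 327 reactions: a pair's difference changes by a median of 0.5 kcal/mol, against 8.3 kcal/mol for a reaction energy alone, both as sizes; in eight pairs out of ten the change is 0.9 kcal/mol or less; a lower member can be named at B3LYP-D3(BJ)/def2-SVP in 264 pairs: at B3LYP-D3(BJ)/def2-TZVP the same member is lower in 236, the other in none, and the call is too close in 28; this pair was itself counted.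

Looking ahead to the next pair of this class, the difference at B3LYP-D3(BJ)/def2-TZVP can be put equal to the one at B3LYP-D3(BJ)/def2-SVP, a rule that is off by 0.9 kcal/mol or less eight times out of ten; the ranking is kept in 236 of 264 ranked pairs; the 0.5 kcal/mol of a difference compares with 8.3 kcal/mol for a reaction energy on its own: at least double; agreement between the two settings is counted; the accuracy of either level is a separate matter.

The rule, applied to this pair, misses by 1.2 kcal/mol, outside the 0.9 kcal/mol allowed; the allyl member stays the lower member, at B3LYP-D3(BJ)/def2-SVP and at B3LYP-D3(BJ)/def2-TZVP.

How often such an estimate holds was counted on some computed cases of the class; for further cases it may hold less often.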